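Start with the groups on and next to the reacting atoms, all of them in the drawing: `COC(=O)[C:9](C#N)=[N+:2]=[N-:6].C/[CH:7]=[CH:4]/C#N>>COC(=O)[C@:9]1(C#N)[N:2]=[N:6][C@@H:4](C#N)[C@@H:7]1C`. The step drawn here, read from left to right, is a 1,3-dipolar cycloaddition of a diazo compound to an alkene.

What is the molecule on the left? It is a diazo compound whose carbon, C9, bears two groups besides the diazo unit: a methyl ester, joined through its carbonyl carbon, and a cyano group. C9 carries no hydrogen. N2 is bonded to C9 and has the formal positive charge; N6, at the end of the chain, has the formal negative charge.

And the partner? It is an alkene, drawn trans, with a double bond between C7 and C4. C7 bears a hydrogen and a methyl group. C4 bears a hydrogen and a cyano group, and that cyano group is the only one on the alkene.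

Which atoms meet? The labels pair the two ends of the diazo unit with the two alkene carbons: C9 with C7, and N6 with C4. Two bonds form in this step, C9-C7 and N6-C4. Of the bonds already present, C9-N2 drops to a single bond, and C7-C4 drops to a single bond.

What is new on the right? A five-membered ring of three carbons and two nitrogens, closed by those two new bonds, with a nitrogen-nitrogen double bond inside it, and the formal charges are gone. C9 now holds its ester and cyano groups on a ring carbon. C9, C4 and C7 are each drawn with a defined configuration.

Gas phase, electronic energies, barriers from the separated molecules; the geometries come from B3LYP-D3(BJ)/def2-SVP. This step's barrier is 17.8 kcal/mol at B3LYP-D3(BJ)/def2-SVP and 22.5 kcal/mol at ωB97M-V/def2-TZVP: it moves by +4.7 kcal/mol. For that change the class's median is +4.0 kcal/mol over 633 steps computed alike; eight of ten lie between +3.2 kcal/mol and +5.8 kcal/mol; this step lies inside that span. The barrier at B3LYP-D3(BJ)/def2-SVP with the class's median added came within 1.8 kcal/mol of the barrier at ωB97M-V/def2-TZVP in eight of ten or more of these steps: allow for as much on a next step of the class. Held against this step: the sum, 21.8 kcal/mol, lies 0.7 kcal/mol from the barrier at ωB97M-V/def2-TZVP, 22.5 kcal/mol: inside the allowance.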